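`c1c(C2CC2)[cH:2][cH:8][cH:7][c:1]1[O:6][CH2:4][CH:10]=[CH2:11]>>C1=C(C2CC2)[CH:2]=[CH:8][C@H:7]([CH2:11][CH:10]=[CH2:4])[C:1]1=[O:6]`

`Fc1ccc(-c2c[c:1]([O:6][CH2:4][CH:10]=[CH2:11])[cH:7][cH:8][cH:2]2)cc1>>Fc1ccc(C2=C[C:1](=[O:6])[C@H:7]([CH2:11][CH:10]=[CH2:4])[CH:8]=[CH:2]2)cc1`

Taken from left to right as drawn, the one reaction is a Claisen-type [3,3]-sigmatropic rearrangement of an allyl vinyl or allyl aryl ether, sulfide or amine and so is the other.

The cyclopropyl member and the 4-fluorophenyl member share the same reacting atoms. On the left-hand side of each stands an allyl aryl ether, in which O6 joins the ring carbon C1 to C4, the methylene end of an allyl chain of C4, C10 and C11. On the right-hand side of each stands a cyclohexadienone, with its carbonyl at C1 and the allyl chain on the ring carbon C7, which keeps one hydrogen. The right-hand side has one new bond, C7-C11, and O6-C4 is lost. C1-O6, C4-C10 and C8-C2 each rise to a double bond. C10-C11, C7-C1 and C7-C8 each drop to a single bond. The allyl chain on the right-hand side therefore ends in C4. The one group that is changed is the ring substituent: a cyclopropyl group in the cyclopropyl member, a 4-fluorophenyl group in the 4-fluorophenyl member. On both sides it stands on the same unlabelled ring carbon, which is bonded to C2 and to an unlabelled ring methine, and this methine is bonded to C1. The carbon that bears the group lies next to C2 and opposite C7 across the ring. On the right-hand side it is doubly bonded to the unlabelled methine.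

A difference of 1.0 kcal/mol or less is too close to call; above that, the lower reaction energy is the more negative or less positive one; at neither level is a structure relaxed again: reactants and products stand as optimised at B3LYP-D3(BJ)/def2-SVP; a reaction energy is, for both members, the difference between the reactant and the product, each at its lowest located minimum, left-hand side subtracted from right-hand side; neither the kind of energy nor the medium changes: each number is an electronic reaction energy in the gas phase.

The cyclopropyl member has a reaction energy of 11.1 kcal/mol at M06-2X/def2-TZVP, the 4-fluorophenyl member one of 12.3 kcal/mol, so that the cyclopropyl member lies 1.2 kcal/mol lower.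

At ωB97M-V/def2-TZVP the cyclopropyl member shows a reaction energy of 7.9 kcal/mol, the 4-fluorophenyl member one of 9.0 kcal/mol; the cyclopropyl member's reaction energy is the lower of the two, by 1.1 kcal/mol.

The difference, the 4-fluorophenyl member's reaction energy less the cyclopropyl member's, is itself a reaction energy: that of a formal exchange, the 4-fluorophenyl member's reaction run forwards and the cyclopropyl member's run backwards.

The shifts from M06-2X/def2-TZVP to ωB97M-V/def2-TZVP are -3.2 kcal/mol (the cyclopropyl member) and -3.3 kcal/mol (the 4-fluorophenyl member): the difference goes from +1.2 kcal/mol to +1.1 kcal/mol, a change of 0.1 kcal/mol.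

Within the class (1,459 counted pairs from 1,490 reactions), a pair's difference changes by a median of 0.3 kcal/mol, against 2.6 kcal/mol for a reaction energy alone, both as sizes; in eight pairs out of ten the change is 0.5 kcal/mol or less; ranking is possible at M06-2X/def2-TZVP for 1,037 pairs: at ωB97M-V/def2-TZVP the ranking comes out the same in 982, opposite in none, too close to call in 55; that count includes this pair.

If the pair is a new one of this class, take the difference at ωB97M-V/def2-TZVP to be its value at M06-2X/def2-TZVP: within 0.5 kcal/mol of that value eight times out of ten; in 982 of the 1,037 ranked pairs the lower member stays the same; single reaction energies are shifted at least twice as much, 2.6 kcal/mol against 0.3 kcal/mol in the median; what is measured is the change of level, not the error of either level.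

Held against that rule, this pair's difference changes by 0.1 kcal/mol, within the rule's 0.5 kcal/mol; the ranking is the same both times: the cyclopropyl member lies lower at M06-2X/def2-TZVP and at ωB97M-V/def2-TZVP.

How often such an estimate holds was counted on some computed cases of the class; for further cases it may hold less often.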